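`C[C:3]#[N+:5][O-:8].O=C1C=CC(=O)[CH:7]=[C:4]1Cl`

Five atoms make up the ring in which the bonds change: C3, N5 and O8 of `C[C:3]#[N+:5][O-:8]`, and C7 and C4 of `O=C1C=CC(=O)[C:4](Cl)=[CH:7]1`. In the drawn structures C3-C7 forms and O8-C4 forms, and the product `C[C:3]1=[N:5][O:8][C@:4]2(Cl)C(=O)C=CC(=O)[C@H:7]12` carries a new five-membered ring fused to the six-membered ring of the quinone. C4 bears the chlorine, C7 a hydrogen. There is one saddle point between reactants and product. How high does it lie, and which number deserves the name of the barrier? What does each kind of energy make of it, and from which starting point is it counted?

A convention comes before any value: what follows is electronic energy at ωB97M-V/def2-TZVP on geometries from B3LYP-D3(BJ)/def2-SVP in the gas phase wherever nothing else is named, with each barrier counted from the separated molecules. For the bare climb the calculation finds an 8.5 kcal/mol barrier in electronic energy above the separated molecules at ωB97M-V/def2-TZVP//B3LYP-D3(BJ)/def2-SVP in the gas phase.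

The kinds of energy are taken in turn. As for the vibrational ground state, going from electronic energy to electronic energy with zero-point energy at B3LYP-D3(BJ)/def2-SVP in the gas phase moves the barrier, counted from the separated molecules, by 0.8 kcal/mol, which counts as about the same. On the thermal side, going from electronic energy to enthalpy at B3LYP-D3(BJ)/def2-SVP in the gas phase moves the barrier, counted from the separated molecules, by 0.2 kcal/mol, which counts as about the same. The free energy is another matter: going from electronic energy to free energy (harmonic, 1 atm) at B3LYP-D3(BJ)/def2-SVP in the gas phase raises the barrier, counted from the separated molecules, by 13.1 kcal/mol. With this term included, the saddle point stands at a 21.6 kcal/mol barrier in free energy (harmonic, 1 atm) above the separated molecules at ωB97M-V/def2-TZVP//B3LYP-D3(BJ)/def2-SVP in the gas phase.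

How are the softest vibrations to be handled? In the treatment of low modes after Grimme, the entropy of each vibration is placed between that of a harmonic oscillator and that of a free rotor, moving toward the rotor as the vibration gets softer, while zero-point energy and enthalpy remain harmonic. Treated in this way, the same saddle point has a 21.9 kcal/mol barrier in free energy (low modes after Grimme, 1 atm) above the separated molecules at ωB97M-V/def2-TZVP//B3LYP-D3(BJ)/def2-SVP in the gas phase. The standard state remains to be chosen, and the computed value for the other choice is a 20.0 kcal/mol barrier in free energy (low modes after Grimme, 1 M) above the separated molecules at ωB97M-V/def2-TZVP//B3LYP-D3(BJ)/def2-SVP in the gas phase.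

The second question is the starting point of the count. The two partners form a complex on their way to the saddle point, and this complex is a zero of its own. Seen from there, the climb amounts to a 16.6 kcal/mol barrier in electronic energy above the complex of the two partners at ωB97M-V/def2-TZVP//B3LYP-D3(BJ)/def2-SVP in the gas phase. The corresponding free energy is an 18.6 kcal/mol barrier in free energy (harmonic, 1 atm) above the complex of the two partners at ωB97M-V/def2-TZVP//B3LYP-D3(BJ)/def2-SVP in the gas phase. How far apart do the two zeros lie at the level of the geometries? There, counted from the complex of the two partners the barrier in electronic energy at B3LYP-D3(BJ)/def2-SVP in the gas phase is 10.7 kcal/mol higher than counted from the separated molecules. The depth of the complex is no sharp number here: in a double-zeta basis close partners borrow each other's basis functions, and that lowers both the complex and the transition state by a few kcal/mol against the separated molecules.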